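`COC(=O)[C:8](C)=[C:7]=O.C1C[CH:9]=[CH:2]1>>COC(=O)[C@:8]1(C)[C:7](=O)[C@H:2]2CC[C@@H:9]12`

`C[C:8](C)=[C:7]=O.C1C[CH:9]=[CH:2]1>>C[C:8]1(C)[C:7](=O)[C@H:2]2CC[C@@H:9]12`

One class holds both reactions shown: taken from left to right as drawn, either one is a [2+2] cycloaddition of a ketene with an alkene to a cyclobutanone. In the methoxycarbonyl member and the methyl member alike, the alkene is cyclobutene, with its double bond between C2 and C9, and the ketene has C7 bonded to oxygen and doubly bonded to C8, which bears a methyl group. Each left-hand side holds these two separate molecules. Each right-hand side holds a single molecule in which two four-membered rings share an edge. One of these rings is the cyclobutanone, and the other is the ring of the cyclobutene with its two methylene carbons. The right-hand side has two bonds that the left-hand side lacks: C8-C9 forms, and C7-C2 forms. C8-C7 drops to a single bond, and C2-C9 drops to a single bond and becomes the shared edge. The cyclobutanone ring runs through C8, C7, C2 and C9, with C7 as its carbonyl carbon. The one group that is changed stands on C8: a methoxycarbonyl group in the methoxycarbonyl member, a second methyl group in the methyl member. On the left-hand side it sits directly on C8, an atom whose bonds change, as a substituent of the ketene. On the right-hand side it sits on the same atom, now a ring carbon bonded to C7 and C9.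

Reactants and products keep the structures optimised at B3LYP-D3(BJ)/def2-SVP, at whichever level their energy is computed; for both members the reaction energy is taken between the separate, relaxed molecules of the two sides, right-hand side less left-hand side; only the level changes; the reaction energies stay electronic and in the gas phase; a difference of 1.0 kcal/mol or less is too close to call; above that, the lower reaction energy is the more negative or less positive one. At B3LYP-D3(BJ)/def2-SVP the methoxycarbonyl member shows a reaction energy of -26.0 kcal/mol, the methyl member one of -33.2 kcal/mol, so that the methyl member lies 7.2 kcal/mol lower. The methoxycarbonyl member has a reaction energy of -27.0 kcal/mol at ωB97M-V/def2-TZVP, the methyl member one of -34.1 kcal/mol: a difference of 7.1 kcal/mol, and the methyl member lies lower. Subtracting the methoxycarbonyl member's reaction energy from the methyl member's gives the energy of a formal exchange: the methyl member's reaction forwards, the methoxycarbonyl member's backwards. Putting ωB97M-V/def2-TZVP in place of B3LYP-D3(BJ)/def2-SVP shifts the methoxycarbonyl member's reaction energy by -1.0 kcal/mol and the methyl member's by -0.9 kcal/mol; with its sign, the difference is -7.2 kcal/mol before and -7.1 kcal/mol after the change, 0.1 kcal/mol apart. For this class the count runs over 45 pairs, which draw on 58 reactions: a reaction energy shifts by 0.8 kcal/mol in the median, a difference by 0.4 kcal/mol (sizes only); eight in ten differences change by 0.7 kcal/mol at most; of 39 pairs with a lower member at B3LYP-D3(BJ)/def2-SVP, that member is still the lower at ωB97M-V/def2-TZVP in 39, the other one in none, and the call is too close in none; this pair is part of that count. In the case of one more pair from this class, the difference at B3LYP-D3(BJ)/def2-SVP is kept as the estimate at ωB97M-V/def2-TZVP, with 0.7 kcal/mol either way covering eight cases out of ten; in 39 of the 39 ranked pairs the lower member stays the same; one reaction energy alone shifts by 0.8 kcal/mol in the median, at least double the 0.4 kcal/mol of a difference; what is measured is the change of level, not the error of either level. Carried over unchanged, this pair's difference would be off by 0.1 kcal/mol, within the 0.7 kcal/mol allowed; at B3LYP-D3(BJ)/def2-SVP as at ωB97M-V/def2-TZVP, the lower reaction energy belongs to the methyl member.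

How often such an estimate holds was counted on some computed cases of the class; for further cases it may hold less often.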